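In the lactone `C[C@H:9]1[CH:6]=[C:1](C(=O)C(F)(F)F)[CH2:8][C:3](=O)[O:7]1`, C9 carries a methyl group and a hydrogen and is bonded to the ring oxygen O7 and to the alkene carbon C6. The other alkene carbon, C1, carries the trifluoroacetyl group and is bonded to the methylene carbon C8. C8 is bonded to the carbonyl carbon C3, and C3 is bonded to O7. The lactone ring holds six atoms.

Both paths start from this one molecule and give carbon dioxide and a diene. The step as drawn for the E-alkene path is `C[C@H:9]1[CH:6]=[C:1](C(=O)C(F)(F)F)[CH2:8][C:3](=O)[O:7]1>>C/[CH:9]=[CH:6]/[C:1](C(=O)C(F)(F)F)=[CH2:8].O=[C:3]=[O:7]`. C8-C3 breaks and C9-O7 breaks. In the drawn products, C8-C1 rises to a double bond, C6-C9 rises to a double bond, C1-C6 drops to a single bond and O7-C3 rises to a double bond. The two paths break the same bonds and part in one feature of the product: the E-alkene path ends in the diene `[CH2:8]=[C:1](/[CH:6]=[CH:9]/C)C(=O)C(F)(F)F`, the Z-alkene path in the diene `[CH2:8]=[C:1](/[CH:6]=[CH:9]\C)C(=O)C(F)(F)F`. The methyl group stays on C9 in both, trans to C1 across the new double bond in the first and cis to C1 in the second.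

The forecaster reasoned that the paths would differ only in how the methyl group on C9 would be held at the transition state. An outward methyl group would end up trans to C1 and would give the E-alkene, while an inward methyl group would end up cis to C1 and would give the Z-alkene. The forecaster pictured the inward methyl group meeting a hydrogen of C8 across the new diene. The forecaster argued that this contact would already be felt at the transition state and, mistakenly, that the trifluoroacetyl group on C1 would add a further contact; the ring holds that group pointing away from an inward methyl group. The forecaster expected that the E-alkene path would have the clearly lower barrier and that the Z-alkene path would carry a penalty of the order of a cis methyl group on a planar diene plus the supposed extra contact.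

Barriers are counted from the reactant at its lowest located minimum; unless something else is named they are given in electronic energy, in the gas phase, at ωB97M-V/def2-TZVP//B3LYP-D3(BJ)/def2-SVP. Now the order of the two barriers: the blind forecast that the E-alkene path would have the lower barrier holds: the barrier in electronic energy above the reactant at its lowest located minimum at ωB97M-V/def2-TZVP//B3LYP-D3(BJ)/def2-SVP in the gas phase on the E-alkene path, 47.1 kcal/mol, is lower than that on the Z-alkene path, 54.9 kcal/mol. The blind forecast of 3.5 kcal/mol for the gap by which the E-alkene path would lie below the other, both barriers taken in electronic energy above the reactant at its lowest located minimum at ωB97M-V/def2-TZVP//B3LYP-D3(BJ)/def2-SVP in the gas phase, came out 4.3 kcal/mol too small. Between the two transition states, the barrier in electronic energy above the reactant at its lowest located minimum at ωB97M-V/def2-TZVP//B3LYP-D3(BJ)/def2-SVP in the gas phase of the Z-alkene path lies 7.8 kcal/mol above that of the E-alkene path. The E-alkene path is favoured over the Z-alkene path, of the paths computed.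

What do the two transition states look like? The bond orders are of Wiberg's kind, in the IAO basis and the charges are IAO charges, at B3LYP-D3(BJ)/def2-SVP. On the position along the path, the transition state is central in both paths. Of the two breaking bonds, at the E-alkene transition state, C9-O7 is further along than C8-C3, and at the Z-alkene transition state, C8-C3 is less advanced than C9-O7. The two paths are about the same in the mean share of their change in bond order that the two breaking bonds have made, the charge on C8, the charge on C9, the charge on O7, the charge on C3 and the synchronicity, all at the transition state.

Each path ends in carbon dioxide and its own diene. For these products, the reaction energy in electronic energy between the separate, relaxed molecules of the two sides at ωB97M-V/def2-TZVP//B3LYP-D3(BJ)/def2-SVP in the gas phase on the E-alkene path, 6.3 kcal/mol, is lower than that on the Z-alkene path, 7.5 kcal/mol. The geometry optimisations have their own barriers: the barrier in electronic energy above the reactant at its lowest located minimum at B3LYP-D3(BJ)/def2-SVP in the gas phase on the E-alkene path, 40.4 kcal/mol, is lower than that on the Z-alkene path, 47.4 kcal/mol.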